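`[CH:5]#[N+:6][CH2-:2].Fc1cccc([C:9]#[CH:8])c1>>Fc1cccc([C:9]2=[CH:8][CH:5]=[N:6][CH2:2]2)c1`

`[CH:5]#[N+:6][CH2-:2].COC(OC)[C:9]#[CH:8]>>COC(OC)[C:9]1=[CH:8][CH:5]=[N:6][CH2:2]1`

Taken from left to right as drawn, each of the two reactions is a 1,3-dipolar cycloaddition of a nitrile ylide to an alkyne.

Common to both reactions is one molecule on the left-hand side, the nitrile ylide, a chain of three heavy atoms: C5 carries one hydrogen and a triple bond to N6, N6 carries the positive formal charge, and C2, a methylene end, carries the negative one. Beside it stands a terminal alkyne, with hydrogen on C8 and the varied group on C9. The right-hand side of each reaction is one molecule, a five-membered ring of C9, C8, C5, N6 and C2. Two bonds are new there: C5-C8 and C2-C9. No bond is lost outright: the triple bond between C8 and C9 and the triple bond between C5 and N6 each stand as double bonds in the ring, and the two formal charges are gone. The one group that differs is the substituent on C9. In the 3-fluorophenyl member it is a benzene ring bearing fluorine at a meta position, attached through a ring carbon; in the dimethoxymethyl member it is a single carbon bearing a hydrogen and two methoxy groups. On each side the group sits directly on C9, an atom whose bonds change.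

One definition serves both members: right-hand side less left-hand side, taken between the separate, relaxed molecules of the two sides; lower means further towards the negative; at 1.0 kcal/mol or less apart, two reaction energies are too close to call; only the kind of energy changes; level and medium stay B3LYP-D3(BJ)/def2-SVP and the gas phase; structures are not part of the comparison: reactants and products are those of B3LYP-D3(BJ)/def2-SVP, and so are the harmonic frequencies; free energy is meant at 298.15 K, with each molecule as an ideal gas at 1 atm; a product that is one molecule has less free motion than the two reactants had, and only the free energy counts that loss of entropy.

In electronic energy the 3-fluorophenyl member shows a reaction energy of -93.8 kcal/mol, the dimethoxymethyl member one of -96.6 kcal/mol; the dimethoxymethyl member's reaction energy is the lower of the two, by 2.8 kcal/mol.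

In free energy, -74.8 kcal/mol is computed as the reaction energy of the 3-fluorophenyl member, -77.5 kcal/mol as that of the dimethoxymethyl member; the two differ by 2.7 kcal/mol, with the dimethoxymethyl member the lower.

Run the dimethoxymethyl member's reaction forwards and the 3-fluorophenyl member's backwards, on paper: the energy of that exchange is the dimethoxymethyl member's reaction energy less the 3-fluorophenyl member's.

The step from electronic energy to free energy changes the reaction energy of the 3-fluorophenyl member by +19.0 kcal/mol and that of the dimethoxymethyl member by +19.1 kcal/mol; the difference was -2.8 kcal/mol and becomes -2.7 kcal/mol: a change of 0.1 kcal/mol.

In this class, where 330 pairs of 305 reactions are counted, 0.4 kcal/mol is the median size of a difference's change, 19.2 kcal/mol that of a reaction energy's shift; in eight pairs out of ten the change is 0.8 kcal/mol or less; a lower member is named in electronic energy in 193 pairs; in free energy that member stays lower in 169, gives way in none, and the call is too close in 24; this pair was itself counted for the class.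

If a pair is a new one of this class, take the difference in free energy to be its value in electronic energy: within 0.8 kcal/mol of that value eight times out of ten; in 169 of the 193 ranked pairs the lower member stays the same; for a single reaction energy the median shift is 19.2 kcal/mol: at least twice a difference's 0.4 kcal/mol; what is measured is the change of the kind of energy, not the error of the harmonic treatment.

In this pair the difference changes by 0.1 kcal/mol, within the rule's 0.8 kcal/mol; the dimethoxymethyl member stays the lower member, in electronic energy and in free energy.

How often such an estimate holds was counted on some computed cases of the class; for further cases it may hold less often.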